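`C[CH2:4][OH:1].FC(F)[C:2](C1CC1)=[O:3]>>C[CH:4]=[O:1].FC(F)[C@H:2](C1CC1)[OH:3]`

`C[CH2:4][OH:1].c1coc([C:2](C2CC2)=[O:3])n1>>C[CH:4]=[O:1].c1coc([C@@H:2](C2CC2)[OH:3])n1`

Each of the two reactions drawn here, read from left to right, is an uncatalysed transfer of two hydrogens from an alcohol to a carbonyl group.

Both the difluoromethyl member and the oxazol-2-yl member start from ethanol, in which C4 carries a methyl group, the hydroxyl oxygen O1 and the hydrogen H4, and O1 carries the hydrogen H1. The partner in each case is a ketone: C2 is the carbonyl carbon, double-bonded to O3, and a three-membered cyclopropyl ring stands on C2. The bond changes are the same in both members. H4 passes from C4 to C2, so the H4-C4 bond breaks and the H4-C2 bond forms. H1 passes from O1 to O3, so the O1-H1 bond breaks and the H1-O3 bond forms. C4-O1 rises to a double bond, and C2-O3 drops to a single bond. The one group that differs is the third substituent on C2: a difluoromethyl group in the difluoromethyl member, and a five-membered oxazole ring bonded through its C2 position in the oxazol-2-yl member. This group is bonded directly to the reacting atom C2, which gains a bond to the former H4. Each member gives acetaldehyde, which holds C4 and O1, and a secondary alcohol, in which C2 carries the former H4, the hydroxyl group made of O3 and the former H1, the cyclopropyl ring and the varied group.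

The geometries come from B3LYP-D3(BJ)/def2-SVP for both kinds of energy, the harmonic frequencies from the same level; no lower barrier is named where the two lie within 1.0 kcal/mol; either member's barrier starts from the separated molecules; all barriers here come from one level, B3LYP-D3(BJ)/def2-SVP, in the gas phase; 298.15 K and 1 atm, ideal gas, are the conditions of the free energies; at the saddle point the two molecules move as one: of two molecules' translation and rotation only one molecule's is left, and the free energy counts that loss where the electronic energy does not. In electronic energy the barrier is 18.6 kcal/mol for the difluoromethyl member and 23.2 kcal/mol for the oxazol-2-yl member; the gap is 4.6 kcal/mol, and the lower barrier is the difluoromethyl member's. For the difluoromethyl member the barrier in free energy is 28.2 kcal/mol, for the oxazol-2-yl member it is 31.8 kcal/mol: the difluoromethyl member has the lower barrier, by 3.6 kcal/mol. Going from electronic energy to free energy, the barrier of the difluoromethyl member moves by +9.6 kcal/mol, that of the oxazol-2-yl member by +8.6 kcal/mol; with its sign, as the oxazol-2-yl member's barrier less the difluoromethyl member's, the gap reads +4.6 kcal/mol and then +3.6 kcal/mol: a move of 1.0 kcal/mol. With 251 pairs of 227 reactions of this class counted, a single barrier moves by a median of 9.8 kcal/mol, the gap of a pair by a median of 0.5 kcal/mol, signs left aside; eight of ten gaps stay within 0.9 kcal/mol; counted over the 135 pairs whose gap is called in electronic energy: the same order in free energy in 109, the other order in none, too close to call in 26; this pair is one of those counted. With a further pair of the class in view, the estimate of the gap in free energy is the gap in electronic energy, to within 0.9 kcal/mol in eight cases of ten; against a gap's 0.5 kcal/mol, a barrier's own median move is 9.8 kcal/mol: twice as much or more; these numbers are on the change of the kind of energy alone, not on how true the harmonic treatment is. This pair's gap moves by 1.0 kcal/mol, beyond the allowance of 0.9 kcal/mol; and the order stands: the lower barrier is the difluoromethyl member's in electronic energy and in free energy.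

How often such an estimate holds was counted on some computed cases of the class; for further cases it may hold less often.

Outside that comparison, on the same geometries, the more reliable ωB97M-V/def2-TZVP gives electronic barriers of 27.9 kcal/mol for the difluoromethyl member and 31.2 kcal/mol for the oxazol-2-yl member.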